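The ring of four reacting atoms at the saddle point of `O=[C:6](O)[NH:5]/[N:3]=[CH:4]/O>>[H]/[N:5]=[N:3]/[CH:4](O)[C:6](=O)O` is made of C6, N5, N3 and C4.

Take the two sides in turn. In the reactant, C6 carries the acid group and is bonded to N5, the nitrogen with the hydrogen on it. N5 is bonded to N3, and N3 is doubly bonded to C4, which bears a hydroxyl group and a hydrogen. In the product, the acid group stands on C4, and N5 keeps its hydrogen. So the new bond C6-C4 forms and N5-C6 breaks. N5-N3 rises to a double bond, and C4-N3 drops to a single bond.

The saddle point and the minima on both sides were optimised at B3LYP-D3(BJ)/def2-SVP, and every other level here is a single point on those structures. That leaves the energies open. How high is the saddle point that carries the acid group from N5 to C4? How far does that number differ from level to level? And what separates the two ends of the path?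

Start with the level of the structures. What follows is electronic energy at B3LYP-D3(BJ)/def2-SVP in the gas phase wherever nothing else is named, with each barrier counted from the minimum at the reactant end of the path. For the passage through the four-membered ring, the calculation gives a 77.1 kcal/mol barrier in electronic energy above the minimum at the reactant end of the path at B3LYP-D3(BJ)/def2-SVP in the gas phase.

What do the single points give for the same saddle point? With the same basis set and the dispersion term left out, the figure is a 77.4 kcal/mol barrier in electronic energy above the minimum at the reactant end of the path at B3LYP/def2-SVP//B3LYP-D3(BJ)/def2-SVP in the gas phase. The next single point brings a 75.6 kcal/mol barrier in electronic energy above the minimum at the reactant end of the path at M06-2X/def2-TZVP//B3LYP-D3(BJ)/def2-SVP in the gas phase. The remaining one comes to a 72.9 kcal/mol barrier in electronic energy above the minimum at the reactant end of the path at ωB97M-V/def2-TZVP//B3LYP-D3(BJ)/def2-SVP in the gas phase.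

Now the two ends of the path. Between `O=C(O)N/N=C/O` and `[H]/N=N/C(O)C(=O)O`, the structures as optimised carry a reaction energy of 27.3 kcal/mol in electronic energy between the minima at the two ends of the path at B3LYP-D3(BJ)/def2-SVP in the gas phase. With the dispersion term left out, the calculation has a reaction energy of 27.9 kcal/mol in electronic energy between the minima at the two ends of the path at B3LYP/def2-SVP//B3LYP-D3(BJ)/def2-SVP in the gas phase. The next single point brings a reaction energy of 22.6 kcal/mol in electronic energy between the minima at the two ends of the path at M06-2X/def2-TZVP//B3LYP-D3(BJ)/def2-SVP in the gas phase. The remaining one comes to a reaction energy of 20.5 kcal/mol in electronic energy between the minima at the two ends of the path at ωB97M-V/def2-TZVP//B3LYP-D3(BJ)/def2-SVP in the gas phase.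

How far does each barrier stand from the one at the level of the structures? Take the levels in the same order, beginning with the dispersion term. At B3LYP-D3(BJ)/def2-SVP, in electronic energy, the D3(BJ) dispersion term moves the barrier, counted from the minimum at the reactant end of the path, by 0.3 kcal/mol, which counts as about the same. The next level has a shift of its own. Set against B3LYP-D3(BJ)/def2-SVP, M06-2X/def2-TZVP//B3LYP-D3(BJ)/def2-SVP lowers the barrier, counted from the minimum at the reactant end of the path, by 1.5 kcal/mol, both in electronic energy in the gas phase. The remaining level comes at the end of the row. Set against B3LYP-D3(BJ)/def2-SVP, ωB97M-V/def2-TZVP//B3LYP-D3(BJ)/def2-SVP lowers the barrier, counted from the minimum at the reactant end of the path, by 4.1 kcal/mol, both in electronic energy in the gas phase.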